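`CC(=O)[C:7]([C:3](C)=[O:1])=[C:10]=[O:4].CO[C:2]#[CH:6]`

Look at what hangs on the reacting atoms. C7 carries an acetyl group and is bonded to C3, which bears a methyl group and the carbonyl oxygen O1. C7 is also double-bonded to C10, the central carbon of the ketene, and C10 carries O4. In the alkyne, C2 bears the methoxy group and C6 is the terminal carbon with its hydrogen. The reaction as drawn is `CC(=O)[C:7]([C:3](C)=[O:1])=[C:10]=[O:4].CO[C:2]#[CH:6]>>CO[c:2]1[c:10](=[O:4])[c:7](C(C)=O)[c:3](C)[o:1][cH:6]1`. As drawn, from left to right, this step is a [4+2] cycloaddition of an alpha-oxoketene with an alkyne to a 4H-pyran-4-one. The product has a six-membered ring with one oxygen in it. Two bonds form, O1-C6 and C10-C2. C3-C7 gains double-bond character, while O1-C3 and C7-C10 drop to single bonds and C2-C6 drops from a triple to a double bond.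

The forecaster judged C10 to be the strongly electrophilic site of the ketene. It expected C10-C2 to change before O1-C6, with the ketene carbon engaging the alkyne early. The closure at O1-C6 would lag and then come as the ring snapped shut. The forecaster thought the path would run in one stage because that closure would follow once C10-C2 was substantially formed. A methoxy group placed at C2 should mismatch the charge flow, and that should push the barrier up. The reactive ketene and the large energy gain on reaching the pyranone should pull the barrier back down. The transition state was expected to be central.

Now the path, from the reactant end. For the two new bonds, by bond order is meant the Wiberg bond order in the IAO basis, by charge the IAO charge. As for the energies, energies are given in electronic energy at B3LYP-D3(BJ)/def2-SVP in the gas phase, unless something else is named, and a barrier is counted from the complex of the two partners. The atoms to watch are O1 and C6, and C10 and C2. 1% into the stretch of the path in which the bonds change, the electronic energy at B3LYP-D3(BJ)/def2-SVP in the gas phase stands at 17.0 kcal/mol above the complex of the two partners; O1-C6 is 2.45 Å long (bond order 0.04), C10-C2 is 2.49 Å long (0.07).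

Where does the transition state lie? The transition state comes at 35% of the stretch of the path in which the bonds change. On that score, the blind forecast that the transition state would be central does not hold: the two forming bonds have made 27% of their change in bond order at the transition state, on average: by that measure (under 40% early, over 60% late) it is early; where it lies on the way, in per cent of the stretch, is another measure. How high is the climb? The calculation gives a 30.9 kcal/mol barrier in electronic energy above the complex of the two partners at ωB97M-V/def2-TZVP//B3LYP-D3(BJ)/def2-SVP in the gas phase. Next to it stands a 25.2 kcal/mol barrier in electronic energy above the complex of the two partners at B3LYP-D3(BJ)/def2-SVP in the gas phase. The blind forecast of 19.0 kcal/mol for the barrier in electronic energy above the complex of the two partners at B3LYP-D3(BJ)/def2-SVP in the gas phase lies 6.2 kcal/mol under the calculated value.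

Do O1-C6 and C10-C2 change together or one after the other? At the transition state, O1-C6 is less advanced than C10-C2. C10-C2 is half changed at 44% of the stretch of the path in which the bonds change, and O1-C6 is half changed at 56% of that stretch. The blind forecast that C10-C2 would change before O1-C6 along the path has the numbers leaning its way: they put C10-C2 ahead, though not by enough on every measure for a firm call. For the shape of the whole path, the forecast that the path would run in one stage holds: the path runs in one stage.

Further along, the atoms to read again are O1 and C6, with C10 and C2. 52% into the stretch of the path in which the bonds change, the electronic energy at B3LYP-D3(BJ)/def2-SVP in the gas phase stands at 19.0 kcal/mol above the complex of the two partners; O1-C6 is 2.05 Å long (bond order 0.45), C10-C2 is 1.79 Å long (0.64). The point at 52% of that stretch is not the path's end: its energy stands 75.7 kcal/mol above the minimum at the product end of the path. The step comes with a -56.7 kcal/mol reaction energy in electronic energy between the minima at the two ends of the path at B3LYP-D3(BJ)/def2-SVP in the gas phase.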